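We put `N[CH2:4][C:6](=[O:1])[N:5]1[CH2:2]CN(CCNc2ccnc3cc(Cl)ccc23)C[CH2:3]1`, molecule A, on the board and begin at its chlorine. From the quinoline we step through the amino nitrogen and along the ethylene chain into a piperazine ring, then cross that ring to N5, which is bonded to C6, the carbonyl carbon that holds O1 and C4. Next we draw `CC#C[C:8]([N:9]1[C@H:7](n2nc(-c3ccc(C(=O)Nc4ccccn4)cc3)c3c(N)ncnc32)CC[CH2:11]1)=[O:10]`, molecule B, and begin at the pyridine ring at its far end. We walk through the amide link to a benzene ring, onto the pyrazole part of a fused aminopyrimidine system, and from a pyrazole nitrogen to C7, a pyrrolidine carbon bonded to N9. N9 is bonded to C8, the carbonyl carbon that holds O10 and an alkyne.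

Each shows a rotation about the bond from carbon to nitrogen of a tertiary amide. At each axis a carbonyl carbon meets a ring nitrogen, and that nitrogen carries a ring carbon on either side. The neural network potential OrbMol v2 produced the coordinates and energies. We mark the differences at the axis on the board: C4 is a methylene group bearing a primary amino group, whereas C8 is bonded to an alkyne carbon, and on N9 the carbon C7 carries the fused ring system while C11 is a methylene group.

We take the piperazine first. In the starting form C3 of molecule A stands on the side of O1, and in the final form C2 does. The drawing makes C3 and C2 of molecule A equivalent: the two ends differ only in how the rest is folded. A turn about C4-C6 of molecule A comes with the motion. In the starting form C6-N5 of molecule A is 1.36 Å, at the top of the barrier 1.45 Å, in the final form 1.37 Å. Gas-phase electronic energy is meant, counted from the first minimum. We read off a climb of 14.6 kcal/mol to the saddle point for molecule A. One starting conformer of each molecule was followed. The end of molecule A lies 3.2 kcal/mol above the start. The potential was trained to match ωB97M-V in def2-TZVPD.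

We cross the board to the pyrrolidine. C11 and C7 of molecule B trade places: C11 is on the side of O10 in the starting form, C7 in the final form. In the starting form C8-N9 of molecule B is 1.36 Å, at the top of the barrier 1.44 Å, in the final form 1.36 Å. We write down a climb of 20.3 kcal/mol to the saddle point for molecule B. Each molecule has one located transition state here, and others may exist. Counted from the start, the final form of molecule B is 1.7 kcal/mol higher.

Molecule A passes over a barrier 5.7 kcal/mol lower than that of molecule B. Both drawings stay in view on the board, the quinoline arm on one side and the fused ring system on the other. These molecules differ in more than the groups next to the axis.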